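Start with the board, where the step is drawn as `C[C@:6]1(c2cccc(C#N)c2)[CH:3]=[CH:7][O:8]1>>C/[C:6](c1cccc(C#N)c1)=[CH:3]/[CH:7]=[O:8]`. On the left you have a four-membered ring made of three carbons and one oxygen. Who sits on the ring atoms? C6 carries two groups: a methyl group and a benzene ring with a cyano group in the meta position. C3 and C7 each carry one hydrogen and share the ring's double bond, and O8 links C7 back to C6. On the right the ring has opened into a chain, with the methyl group and the benzene ring still on C6 and an oxygen at the far end.

The step drawn here, read from left to right, is a four-electron ring opening of a 2H-oxete.

What has to change? You can read that straight from the drawing. O8-C6 breaks. O8-C7 rises to a double bond, C3-C6 rises to a double bond, and C7-C3 drops to a single bond. One bond is lost, then, and three others change their order.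

Now the questions. How long is O8-C6 at the transition state? The optimised structures have O8-C6 measuring 1.49 Å at the reactant end of the path and O8-C6 measuring 2.07 Å at the transition state.

And where do the other bonds stand by then? Bond orders can tell you, and here bond orders are Wiberg bond orders in the IAO basis and charges are IAO charges, at B3LYP-D3(BJ)/def2-SVP. The breaking bond keeps a bond order of 0.42 for O8-C6 at the transition state, and O8-C6 has covered 58% of the way to its product bond order. The other three show a bond order of 1.37 for O8-C7, a bond order of 1.16 for C3-C6 and a bond order of 1.53 for C7-C3.

Where between reactant and product does this structure lie? The transition state is central, and the path has a single stage.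

Which end of the breaking bond takes up electrons? Look at both ends in turn. The calculation puts a charge of -0.38 e on O8 at the reactant end of the path and a charge of -0.46 e on O8 at the transition state. At the other end you find a charge of 0.25 e on C6 at the reactant end of the path and a charge of 0.25 e on C6 at the transition state.

How high is the climb, then? You need a convention for energies, and it is this: unless something else is named, an energy here is an electronic energy at ωB97M-V/def2-TZVP on geometries from B3LYP-D3(BJ)/def2-SVP in the gas phase, and a barrier is counted from the minimum at the reactant end of the path. Opening the ring costs a 26.7 kcal/mol barrier in electronic energy above the minimum at the reactant end of the path at ωB97M-V/def2-TZVP//B3LYP-D3(BJ)/def2-SVP in the gas phase.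

Does a polar continuum around the molecule change the picture? Take acetonitrile as the case. Going from the gas phase to a conductor-like polarizable continuum model of acetonitrile at B3LYP-D3(BJ)/def2-SVP, in electronic energy, lowers the barrier, counted from the reactant at its lowest located minimum, by 2.3 kcal/mol.

Back to the isolated molecule, with one question left: where does the step end? The path closes with a reaction energy in electronic energy between the minima at the two ends of the path at ωB97M-V/def2-TZVP//B3LYP-D3(BJ)/def2-SVP in the gas phase that comes to -20.6 kcal/mol.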